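`C[C:9]#[CH:2].CC(=O)OC[S:5][OH:1]>>CC(=O)OC[S@@:5]([C:9](C)=[CH2:2])=[O:1]`

`C[C:9]#[CH:2].C1CCC([S:5][OH:1])C1>>C[C:9](=[CH2:2])[S@:5](C1CCCC1)=[O:1]`

Taken from left to right as drawn, the one reaction is a syn addition of a sulfenic acid to an alkyne over five centres, giving the vinyl sulfoxide and so is the other.

A single group is changed between the two reactions: the acetoxymethyl member carries acetoxymethyl on S5 where the cyclopentyl member carries cyclopentyl. In each member the left-hand side consists of two separate molecules. One is the alkyne, whose terminal carbon C2 is triply bonded to C9, the carbon that bears the methyl group. The other is the sulfenic acid, in which S5 is bonded to O1 and O1 bears H1. The right-hand side of each member is one molecule, the vinyl sulfoxide. Two bonds are new on the right-hand side, C2-H1 and C9-S5, and one is gone, O1-H1. C2-C9, a triple bond on the left-hand side, is a double bond on the right-hand side, with C2 now a methylene end. The sulfur-oxygen bond, single on the left-hand side, is drawn double on the right-hand side. The changed group stands directly on S5 on both sides, an atom whose bonds change: the acetoxymethyl group joins S5 through its methylene carbon, with the ester function further off, and the cyclopentyl group joins S5 through a carbon of its five-membered ring.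

Structures are not part of the comparison: reactants and products are those optimised at B3LYP-D3(BJ)/def2-SVP for both levels; right-hand side less left-hand side, taken between the separate, relaxed molecules of the two sides: that is either member's reaction energy; reaction energies are ranked with their signs, the more negative being the lower, and not ranked at 1.0 kcal/mol or less apart; neither the kind of energy nor the medium changes: each number is an electronic reaction energy in the gas phase.

The reaction energies at M06-2X/def2-TZVP are -20.3 kcal/mol (the acetoxymethyl member) and -28.2 kcal/mol (the cyclopentyl member), so that the cyclopentyl member lies 7.9 kcal/mol lower.

At ωB97M-V/def2-TZVP, -22.9 kcal/mol is computed as the reaction energy of the acetoxymethyl member, -30.9 kcal/mol as that of the cyclopentyl member; the two differ by 8.0 kcal/mol, with the cyclopentyl member the lower.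

The difference, the cyclopentyl member's reaction energy less the acetoxymethyl member's, is what a formal exchange would cost or give: the cyclopentyl member's reaction forwards together with the acetoxymethyl member's backwards.

The acetoxymethyl member's reaction energy shifts by -2.6 kcal/mol between M06-2X/def2-TZVP and ωB97M-V/def2-TZVP; the cyclopentyl member's shifts by -2.7 kcal/mol; with its sign, the difference is -7.9 kcal/mol before and -8.0 kcal/mol after the change, 0.1 kcal/mol apart.

In this class, where 217 pairs of 172 reactions are counted, by size, reaction energies shift by 2.9 kcal/mol in the median and differences change by 0.2 kcal/mol; eight in ten differences change by no more than 0.6 kcal/mol; for the 139 pairs that can be ranked at M06-2X/def2-TZVP, the ranking at ωB97M-V/def2-TZVP is the same in 132, reversed in none and too close to call in 7; that count includes this pair.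

For a pair of the class that was not counted, take the difference as it stands at M06-2X/def2-TZVP and use that value at ωB97M-V/def2-TZVP: eight pairs out of ten stay within 0.6 kcal/mol; of the 139 ranked pairs the ranking survives in 132; single reaction energies are shifted at least twice as much, 2.9 kcal/mol against 0.2 kcal/mol in the median; the accuracy of either level is not what these counts test.

For this pair the rule is off by 0.1 kcal/mol, a miss within the 0.6 kcal/mol that covers eight pairs in ten; the ranking is the same both times: the cyclopentyl member lies lower at M06-2X/def2-TZVP and at ωB97M-V/def2-TZVP.

How often such an estimate holds was counted on some computed cases of the class; for further cases it may hold less often.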